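Notes to self on `O=[C:7]1NC[C@@H]2[N:1]1[CH2:9]2>>O=[CH:7]NC[C@@H]1[N:1]=[CH:9]1`. On seeing the structures, the forecaster thought of a hydrogen shift joined to a ring opening, done in one motion.

What the drawings say, read off directly. In the reactant `O=[C:7]1NC[C@@H]2[N:1]1[CH2:9]2` the nitrogen N1 belongs to two rings. One is the three-membered ring that also holds C9. The other is the five-membered ring that holds the carbonyl carbon C7. C9 carries H9. In the product `O=[CH:7]NC[C@@H]1[N:1]=[CH:9]1` the five-membered ring is gone, the former H9 sits on C7 as part of a formyl group, and the three-membered ring remains. The bookkeeping is short. C7-H9 forms. C9-H9 breaks. C7-N1 breaks. C9-N1 rises to a double bond. The four reacting atoms H9, C9, N1 and C7 make a four-membered ring at the saddle point.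

Now the forecast. The forecaster reasoned that a hydrogen moving from one carbon to another is costly compared with transfer to oxygen or nitrogen. It reasoned that the carbon-nitrogen bond to be broken is stabilised by lone-pair donation from nitrogen into the carbonyl group, and it thought that the pyramidal ring nitrogen weakens this donation. The forecaster argued that the three-membered ring of the product would give back nothing in ring energy, so it expected no real driving force in either direction. The forecaster assumed that the side-chain amide nitrogen could support positive character developing on the carbonyl carbon. All of this should, in the forecaster's view, make the barrier high. With the two sides judged close in energy, the forecaster expected a central transition state. It pictured the carbon-nitrogen bond stretched beyond its amide length but not severed, and it expected the bond from C9 to the hydrogen to be clearly elongated.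

The data set of Grambow, Pattanaik and Green gives the saddle point and the energies at ωB97X-D3/def2-TZVP: electronic energies in the gas phase, each side as the set optimised it. Ours, at B3LYP-D3(BJ)/def2-SVP on the set's geometries, are the bond orders (Wiberg, IAO basis), the IAO charges and any energy named at that level. The set checked that the motion of the imaginary mode fits the bonds that change, and it reports no path followed down from the saddle point.

Geometry of the four-membered ring comes next in my notes. In the reactant the calculation gives a C9-H9 distance of 1.09 Å in the reactant and a C7-N1 distance of 1.44 Å. At the saddle point it gives lengths of 1.31 Å for C7-H9 and 1.39 Å for C9-H9 and 2.05 Å for C7-N1 at the transition state. For reference, the calculation gives a C7-H9 distance of 1.11 Å in the product. On the two bonds to the hydrogen: C9-H9 at the transition state, 1.39 Å, is longer than C7-H9, 1.31 Å.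

Bond orders for the same picture. The calculation gives C7-H9 with a bond order of 0.45 at the transition state, C9-H9 with a bond order of 0.35 and C7-N1 with a bond order of 0.29. The bond inside the three-membered ring appears as C9-N1 with a bond order of 1.23. On how far each has come: C7-H9 has made 51% of its change in bond order, and C9-H9 has made 63% of its change in bond order. For the ring-opening bond, C7-N1 has made 70% of its change in bond order. Comparing that bond with the new one, at the transition state, C7-N1 is further along than C7-H9. As an overall figure, on average the three forming and breaking bonds stand at 61% of their change in bond order at the transition state.

Charges, for the question of what kind of hydrogen this is. The calculation gives H9 with a charge of 0.13 e in the reactant and H9 with a charge of 0.07 e at the transition state. For the carbonyl carbon it gives C7 with a charge of 0.49 e in the reactant and C7 with a charge of 0.44 e at the transition state.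

Then the energies. The calculation gives a barrier above the reactant that comes to 101.9 kcal/mol. For the step as a whole it gives a 31.0 kcal/mol reaction energy. At this level the calculation puts the step further uphill than the forecast of two sides close in energy. For the back reaction it gives a reverse barrier above the product that comes to 70.9 kcal/mol. As a second look at the climb, the calculation gives a barrier above the reactant at B3LYP-D3(BJ)/def2-SVP//ωB97X-D3/def2-TZVP that comes to 99.3 kcal/mol.

Verdicts, item by item. On the breaking bond to hydrogen: the blind forecast of 1.38 Å for C9-H9 at the transition state came out 0.01 Å too short, which counts as a hit. On the ring-opening bond: the forecast of 1.95 Å for C7-N1 came out 0.10 Å too short, which counts as a hit. On the position of the saddle point: the blind forecast that the transition state would be central does not hold: this is a late transition state. On the height: the blind forecast of 46.0 kcal/mol for the barrier came out 55.9 kcal/mol too low.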